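I begin with the rings of `C(F)([c:4]1ccc[cH:6][c:2]1-[c:5]1[c:1]2c(ccc([cH:7]2)[C@@](c2ccc(cc2)Cl)(OC)c2n(C)cnc2)n(C)c(=O)[cH:3]1)(F)F`, molecule A. A benzene ring is fused to a second ring that holds a carbonyl and a methylated nitrogen, making a quinolinone. From C5 of that second ring a single bond runs to C2 of a separate benzene ring. Nothing bridges the pair. Now I turn to `[c:13]1([cH:17]cc(O)n[c:18]1[C:11](F)([F:12])F)-[c:16]1[cH:14]cnc2n([C@@H](C)CCC)c(CC)[n:15][c:10]12`, molecule B. Here an imidazole is fused to a pyridine. From C16 of that pyridine a single bond runs to C13 of a second pyridine, which also carries a hydroxy group. That pair hangs on the one bond too. Each shows the passage of two linked aromatic rings through one plane. I want the whole path for each, from the start over the saddle point to the end. The origin of both energies and geometries is a neural network potential named OrbMol v2. Next I read the atoms around each axis. Of the four atoms beside the axis of molecule A, C1 belongs to a fused ring, C3 bears a hydrogen, C4 bears a trifluoromethyl group and C6 bears a hydrogen. Around C16-C13 of molecule B, C18 bears a trifluoromethyl group, C17 bears a hydrogen, C10 belongs to a fused ring and C14 bears a hydrogen. The two sets read alike: a fused ring and a ring hydrogen on one ring, a trifluoromethyl group and a ring hydrogen on the other. The difference lies one atom further out on the fused side. In molecule A the carbon bonded to C1 carries H7, a ring hydrogen. In molecule B the atom bonded to C10 is N15, an imidazole nitrogen with its edge bare. The trifluoromethyl ring of molecule B also holds a ring nitrogen bonded to C18. The molecules differ in more than the groups beside the axis. Molecule A carries a methoxy carbon with a chlorophenyl ring and a methylimidazole, and molecule B carries an ethyl group and a branched alkyl chain on its imidazole. I set those aside and watch the axis. Does a hydrogen meeting a hydrogen cost more than a nitrogen meeting a hydrogen? I follow molecule A through the plane first. In the flat form of molecule A C1 lines up with C6, and C3 with C4. Where C1 of molecule A passes C6, H7···H6 closes to 1.71 Å at the saddle. At the transition state the angle between the two ring planes of molecule A comes to 10°; it is about 85° at the start and about 85° at the end. Molecule B takes the same path. Going through the plane brings C10 of molecule B past C17 and C14 past C18. Where C10 of molecule B passes C17, N15···H17 closes to 1.99 Å in the transition state. On the edge where C14 of molecule B faces C18, the closest contact at the saddle point is H14···F12 at 2.13 Å. The twist of one ring against the other of molecule B is about 55° at the start, 0° in the transition structure and about 55° at the end. At the transition state the torsion angle C10-C16-C13-C18 of molecule B comes to 180°. At the start C16-C13 of molecule B is 1.48 Å, at the transition state 1.50 Å, at the end 1.48 Å. The group joined through C18-C11 of molecule B turns as well. At the saddle point the torsion C13-C18-C11-F12 of molecule B comes to 60°. Now I turn to the energies. Energies are gas-phase electronic energy, measured from the first minimum. I read off a saddle point 24.9 kcal/mol above the start for molecule A and a barrier of 7.5 kcal/mol for molecule B. A single starting conformer stands behind each barrier. The end minus the start of molecule A is 0.8 kcal/mol, too little to call one the lower. The end of molecule B lies at 0.1 kcal/mol against the start, which counts as level. The potential was fitted to ωB97M-V in def2-TZVPD. My ledger stays with three points for each molecule: at the start, at the transition state, at the end. One way over the top was located in each molecule, and more may exist. Now I set the two paths side by side. The barrier of molecule A is 17.4 kcal/mol higher than that of molecule B.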